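`CCOC(=O)C[C:2](=[O:3])[CH2:5][SiH3:7]>>CCOC(=O)C[C:2]([O:3][SiH3:7])=[CH2:5]`

`COC(=O)CC[C:2](=[O:3])[CH2:5][SiH3:7]>>COC(=O)CC[C:2]([O:3][SiH3:7])=[CH2:5]`

The two reactions shown share their class: either one, taken from left to right as drawn, is a 1,3-shift of a silyl group from carbon to oxygen.

Both reactions share one reacting unit, and its atoms carry the same labels in each. On the left-hand side of the ethoxycarbonyl member and of the (methoxycarbonyl)methyl member stands a ketone: C2 is the carbonyl carbon, double-bonded to O3, and its neighbour C5 is a methylene carbon that carries the silyl group through Si7. On the right-hand side of each stands a silyl enol ether: C2 is joined to O3 by a single bond, O3 carries Si7, and C5 is a terminal methylene carbon. The bond Si7-O3 forms and the bond Si7-C5 is lost. C5-C2 rises to a double bond and C2-O3 drops to a single bond. The one changed group stands on the remaining neighbour of C2, a methylene carbon: in the ethoxycarbonyl member that carbon bears an ethoxycarbonyl group, in the (methoxycarbonyl)methyl member a (methoxycarbonyl)methyl group. On the left-hand and the right-hand side alike, this group is attached two bonds from C2, an atom whose bonds change.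

The four numbers rest on the structures optimised in the gas phase; one definition serves both members: right-hand side less left-hand side, taken between the reactant and the product, each at its lowest located minimum; lower means more negative or less positive, and a lower member is named only where the two differ by more than 1.0 kcal/mol; the four reaction energies are electronic energies, computed at B3LYP-D3(BJ)/def2-SVP. The ethoxycarbonyl member has a reaction energy of -5.4 kcal/mol in the gas phase, the (methoxycarbonyl)methyl member one of -3.9 kcal/mol; the ethoxycarbonyl member's reaction energy is the lower of the two, by 1.5 kcal/mol. The reaction energies in a conductor-like polarizable continuum model of toluene are -4.2 kcal/mol (the ethoxycarbonyl member) and -2.8 kcal/mol (the (methoxycarbonyl)methyl member); the two differ by 1.4 kcal/mol, with the ethoxycarbonyl member the lower. The difference, the (methoxycarbonyl)methyl member's reaction energy less the ethoxycarbonyl member's, is what a formal exchange would cost or give: the (methoxycarbonyl)methyl member's reaction forwards together with the ethoxycarbonyl member's backwards. From the gas phase to the conductor-like model of toluene, +1.2 kcal/mol is the shift of the ethoxycarbonyl member's reaction energy and +1.1 kcal/mol that of the (methoxycarbonyl)methyl member's; the difference was +1.5 kcal/mol and becomes +1.4 kcal/mol: a change of 0.1 kcal/mol. For this class the count runs over 196 pairs, which draw on 185 reactions: the median sizes are 1.0 kcal/mol for the shift of a reaction energy and 0.2 kcal/mol for the change of a difference; in eight pairs out of ten the change stays at 0.4 kcal/mol or less; 145 pairs can be ranked in the gas phase, and in the conductor-like model of toluene the ranking is unchanged in 143, reversed in none and lost, as too close, in 2; this pair was itself counted. Given a further pair from this class, estimate the difference in the conductor-like model of toluene by the one in the gas phase; eight times out of ten the two lie within 0.4 kcal/mol; of the 145 ranked pairs the ranking survives in 143; the 0.2 kcal/mol of a difference compares with 1.0 kcal/mol for a reaction energy on its own: at least double; the accuracy of the continuum model is not what these counts test. In this pair the difference changes by 0.1 kcal/mol, within the rule's 0.4 kcal/mol; in the gas phase as in the conductor-like model of toluene, the lower reaction energy belongs to the ethoxycarbonyl member.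

How often such an estimate holds was counted on some computed cases of the class; for further cases it may hold less often.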